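Start with the frontier orbitals of the two molecules you see in this reaction: `CO[C:8]([CH:4]=[CH2:1])=[CH2:6].c1ccc([CH:2]=[S:9])cc1>>CO[C:8]1=[CH:4][CH2:1][C@@H:2](c2ccccc2)[S:9][CH2:6]1`. Partner A is `[CH2:1]=[CH:4][C:8](=[CH2:6])OC`, which bears C1, C4, C6 and C8, and partner B is `[S:9]=[CH:2]c1ccccc1`, which bears C2 and S9. Where do their orbitals lie? For the first molecule, the calculation places the HOMO of partner A at -6.1 eV at B3LYP-D3(BJ)/def2-SVP and the LUMO of partner A at -0.8 eV at B3LYP-D3(BJ)/def2-SVP. Turn to the second molecule and you find the HOMO of partner B at -6.0 eV at B3LYP-D3(BJ)/def2-SVP and the LUMO of partner B at -2.7 eV at B3LYP-D3(BJ)/def2-SVP. Which pairing of a filled orbital with an empty one has the narrower gap? The gap from the HOMO of partner A to the LUMO of partner B at B3LYP-D3(BJ)/def2-SVP, 3.4 eV, is smaller than the gap from the HOMO of partner B to the LUMO of partner A at B3LYP-D3(BJ)/def2-SVP, 5.2 eV.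

As drawn, from left to right, this step is a hetero-Diels-Alder reaction of a diene with a thiocarbonyl compound.

Now read the drawing with me. What has to happen to the atoms? C1, the methylene end next to C4, meets C2, the carbon of the thiocarbonyl group, and C1-C2 forms. C6, the methylene end on C8, meets S9, and C6-S9 forms. Those are two new bonds, and the product has a six-membered ring. Inside partner A, C1-C4 and C8-C6 each drop to a single bond and C4-C8 rises to a double bond, while in partner B, C2-S9 drops to a single bond. Which groups sit on or next to the reacting atoms? The methoxy group stands on C8, and the phenyl group stands on C2.

Next, go to the transition state, where the reacting atoms form a ring of six atoms in the exo arrangement. How long are the new bonds there? The optimised structure has 2.40 Å for C1-C2 and 2.25 Å for C6-S9 at the transition state. Set beside these, the path ends with a C1-C2 distance of 1.55 Å at the product end of the path and a C6-S9 distance of 1.85 Å. Before you judge progress, fix the convention: bond orders are Wiberg bond orders in the IAO basis and charges are IAO charges, at B3LYP-D3(BJ)/def2-SVP. Which of the two new bonds has come further? At the transition state, C1-C2 is less advanced than C6-S9, because the bond order of C6-S9 at the transition state, 0.50, is larger than that of C1-C2, 0.30. As percentages, C1-C2 stands at 30% of its change in bond order at the transition state, and C6-S9 stands at 51% of its change in bond order. Where does this point lie between reactant and product? The saddle point is central, and you can read a synchronicity of 0.74 at the transition state beside that. What is the shape of the route as a whole? The path has a single stage.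

Now you can turn to energies. What follows is enthalpy at ωB97M-V/def2-TZVP on geometries from B3LYP-D3(BJ)/def2-SVP in the gas phase, with each barrier counted from the separated molecules, wherever nothing else is named. What does it cost to bend each partner into shape? The electronic distortion energy of partner A at B3LYP-D3(BJ)/def2-SVP in the gas phase, 18.1 kcal/mol, is larger than that of partner B, 4.1 kcal/mol. What do you get back once the bent partners meet? The calculation gives an electronic interaction energy of -16.5 kcal/mol between the two distorted partners at the transition state at B3LYP-D3(BJ)/def2-SVP in the gas phase. How high is the climb, then? The computed enthalpy profile has a barrier that comes to 12.3 kcal/mol in enthalpy above the separated molecules at ωB97M-V/def2-TZVP//B3LYP-D3(BJ)/def2-SVP in the gas phase. And where does the step end? It ends with a -36.2 kcal/mol reaction energy in enthalpy between the separate, relaxed molecules of the two sides at ωB97M-V/def2-TZVP//B3LYP-D3(BJ)/def2-SVP in the gas phase.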